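What could the forecaster see, and what not? It saw the drawn reactant `C=[C:7]1[N:9]([CH:1]=O)[C:3]1(C)C`, the drawn product `C=[C:7]([N:9]=[C:3](C)C)[CH:1]=O`, and which bonds change. It saw no geometry of the saddle point and no energy.

What do the structures show? In the reactant, C7, N9 and C3 make up a ring of three atoms. C7 carries an exocyclic methylene group, C3 carries two methyl groups, and N9 carries the formyl carbon C1. In the product the chain is open. C7-C3 breaks and C1-N9 breaks, while C7-C1 forms. C3-N9, drawn single in the reactant, rises to a double bond in the product. The reacting atoms C7, C3, N9 and C1 form a ring of four atoms at the transition state.

How did the forecaster reason toward a barrier? The forecaster pictured a shift of the formyl group from nitrogen to carbon that would share one transition state with the ring opening. It reasoned that opening the small ring would release energy. The forecaster thought that the two methyl groups would stabilise C3 as its ring bond lengthened, and it thought that the nitrogen lone pair would turn into the new double bond. The forecaster judged the bridging of nitrogen and carbon by the acyl carbon to be demanding, and it expected these helping effects to bring the barrier down against that of a plain acyl shift.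

How did it picture the transition state? The forecaster expected both breaking bonds to be stretched, with the ring bond expected to be the longer of the two. It expected the new bond to be partly made, so it guessed a central transition state.

What geometry does the calculation give? The saddle point shows 1.72 Å for C7-C3 and 1.68 Å for C1-N9 and 1.62 Å for C7-C1 at the transition state.

How far has each bond come there? A word on definitions comes before the answer: charges are IAO charges and bond orders are Wiberg bond orders in the IAO basis, at B3LYP-D3(BJ)/def2-SVP on the data set's geometries. The calculation gives a C7-C3 bond order of 0.60 at the transition state, a C1-N9 bond order of 0.59 and a C7-C1 bond order of 0.65. On the shares of change: C7-C3 has made 39% of its change in bond order, and C1-N9 has made 43% of its change in bond order. For the forming bond, C7-C1 has made 64% of its change in bond order. The calculation also finds that C7-C1 is further along than C7-C3 at the transition state, and that at the transition state, C1-N9 is less advanced than C7-C1. Across the set, on average the three forming and breaking bonds stand at 49% of their change in bond order at the transition state. The fourth bond has a C3-N9 bond order of 1.12.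

Where does the charge sit? The calculation gives C1 with a charge of 0.27 e, N9 with a charge of -0.27 e and C3 with a charge of 0.23 e.

How high is the saddle point? On the convention: energies are given in electronic energy at B3LYP-D3/TZVP in the gas phase, unless something else is named, and a barrier is counted from the reactant as the data set optimised it on its own. The saddle point and the energies, at B3LYP-D3/TZVP, come from the RGD1 data set, which assigned the saddle point to this reaction with a trained classifier and reports no path followed from it at a DFT level; ours, on the data set's geometries, are the bond orders and charges, at B3LYP-D3(BJ)/def2-SVP. The data set lists this step in the opposite direction: the side told here as the reactant is the one that it lists as the product, and the barrier told here is counted from the data set's own energies of the saddle point and of that side. The calculation gives a barrier of 67.9 kcal/mol in electronic energy at B3LYP-D3/TZVP in the gas phase (above the reactant as the data set optimised it on its own). For the two sides it gives a reaction energy in electronic energy at B3LYP-D3/TZVP in the gas phase (between the molecules of the two sides, each as the data set optimised it on its own) that comes to -19.1 kcal/mol. The way back has a reverse barrier of 87.0 kcal/mol in electronic energy at B3LYP-D3/TZVP in the gas phase (above the product as the data set optimised it on its own).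

What became of the forecast, item by item? On the ring bond: the blind forecast of 2.10 Å for C7-C3 at the transition state came out 0.38 Å too long. On the bond from nitrogen to the formyl carbon: the forecast of 1.90 Å for C1-N9 came out 0.22 Å too long. On the position of the saddle point: the blind forecast that the transition state would be central holds: the transition state is central. On the height: the blind forecast of 38.0 kcal/mol for the barrier in electronic energy at B3LYP-D3/TZVP in the gas phase (above the reactant as the data set optimised it on its own) came out 29.9 kcal/mol too low.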